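How high is the barrier here? I turn to the drawing.

`O[C@@H]1[C@](C)(C=C)C[C@H]([C@@]2([C@H](C)CC[C@]3(CCC(=O)[C@@H]23)[C@H]1C)C)OC([CH2:8][N:5]1[CH2:2][CH2:9][N:6]([CH2:3][CH2:7]1)[C:4](=[O:1])CCl)=O`

The chain C2-C9-N6-C3-C7-N5 forms the ring that moves, and the bond from N5 back to C2 completes it. The step is a piperazine ring moving out of its chair. I want a single source for every number. Both energies and geometries rest on a neural network potential named OrbMol v2. Now I read the substituents. N6 carries C4, a carbonyl carbon with O1 and a chloromethyl arm. N5 carries C8, a methylene group that runs to an ester on the polycyclic skeleton. C8 on N5 is equatorial in the starting chair. The two minima are a chair and a boat-like form. The step stops before the other chair, which was not calculated. Here is the blind forecast for this step, retold.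

The forecaster reasoned that the acyl group drew the lone pair of N6 into the carbonyl, left that atom nearly flat, and made this chair easier to distort than a cyclohexane chair. N5 was taken to stay pyramidal, with its lone pair axial. The forecaster judged that eclipsing along C2-C9 and C3-C7 and around N5 set the barrier, at a half-chair-like region somewhat below the cyclohexane value. The amide was thought to stay planar, its strain against the ring hydrogens changing little on the way up. The terpene portion was cast as a spectator, its ester mistakenly taken to be far from the ring, though only the methylene C8 separates them, and its weak contacts judged unable to alter the picture. In the twist-boat, C8 was placed away from the flagpole site, and the flat N6 and some lone-pair relief were counted on to ease the form. The forecaster concluded that the product lay clearly above the chair, with a reverse barrier of moderate height.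

Now the calculation. The potential aims to copy ωB97M-V with def2-TZVPD. I take the geometry first, and both nitrogens come before anything else. The total of the bond angles around N6 reads 360° in the transition state, against about 360° in the chair and about 360° in the boat-like form. The angle sum at N5 moves from about 340° through 339° at the transition state to about 345°. I make one further check on the acyl group. At the transition state the tilt about N6-C4, counted from flat, comes to about 0°. Next I turn to the energies. Counting starts at the starting minimum, with gas-phase electronic energy. The path makes a climb of 7.4 kcal/mol to the saddle point. The path began from a single initial conformer. I hold that number against the forecast. The guess of 9.5 kcal/mol for the barrier ended up 2.1 kcal/mol too high. Then I go on to the end of the path. Counted from the start, the final form is 4.3 kcal/mol higher. The final form holds a barrier of 3.1 kcal/mol for the way back. The guess for the end minus the start, 5.0 kcal/mol, proved 0.7 kcal/mol too high.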